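`CC(C)CN=[C:3]=[N:7]C.[O:2]=[CH:9][OH:1]`

The bonds to be made and broken in this step carry the labels N7-H1, C3-O2 and O1-H1, and the drawing holds all three: `CC(C)CN=[C:3]=[N:7]C.[O:2]=[CH:9][OH:1]>>CC(C)C/N=[C:3](/[NH:7]C)[O:2][CH:9]=[O:1]`. As drawn, from left to right, this step is an addition of a carboxylic acid to a carbodiimide over a ring of six, giving the O-acylisourea. On the left stand two molecules. One is the carbodiimide `C[N:7]=[C:3]=NCC(C)C`, whose middle carbon is C3; N7 carries a methyl group, and the second nitrogen carries an isobutyl group, a methylene joined to a carbon with two methyl groups. The other is formic acid, `[O:2]=[CH:9][OH:1]`, in which O2 is the carbonyl oxygen, O1 the hydroxyl oxygen and H1 the acidic hydrogen; C9 carries one further hydrogen of its own. On the right stands one molecule, the O-acylisourea `C[NH:7]/[C:3](=N/CC(C)C)[O:2][CH:9]=[O:1]`. Two bonds are new on that side, N7-H1 and C3-O2, and one is gone, O1-H1. The two new bonds sit at the two ends of N7-C3, a double bond in the carbodiimide, and N7-C3 drops to a single bond. At C9 the two oxygens trade roles: O2-C9 drops to a single bond, and C9-O1 rises to a double bond. Neither side of the drawing carries a formal charge on any atom. Geometries, harmonic frequencies and energies are all computed at B3LYP-D3(BJ)/def2-SVP in the gas phase; both reaction energies are taken between the separate, relaxed molecules of the two sides, the reactant side's energy being taken off the product side's; throughout this class two molecules become one. The electronic reaction energy of this step, -20.3 kcal/mol, becomes -17.5 kcal/mol with zero-point energy: the correction amounts to +2.8 kcal/mol. Every vibration keeps some energy even at absolute zero, its zero-point energy, and the correction is the change of that energy; where two molecules join, part of their translation and rotation turns into new vibrations, which add to the product side's zero-point energy. Over 30,156 computed steps of every class in which two molecules become one (up to 28 non-hydrogen atoms), the median of the corrections is +4.5 kcal/mol and four in five fall between +3.4 kcal/mol and +5.6 kcal/mol; for a step whose class is not counted, that gives the rule by the count of molecules: electronic reaction energy plus 4.5 kcal/mol, margin 1.1 kcal/mol. That count is mostly of cycloadditions, though, and a whole class of any kind can lie outside its margin. Counting this class alone, 71 steps give a median correction of +2.7 kcal/mol, four in five between +2.5 kcal/mol and +3.0 kcal/mol; the step told here stands inside that range. The class's own rule puts the reaction energy with zero-point energy of a further step of the class at its electronic reaction energy plus 2.7 kcal/mol, margin 0.3 kcal/mol, and at least four in five of the counted corrections lie that near the median; such a margin covers the correction alone and says nothing of how accurate either reaction energy is. On this step, by the count of molecules alone, -20.3 kcal/mol plus 4.5 kcal/mol gives -15.8 kcal/mol, which lies 1.7 kcal/mol from the computed -17.5 kcal/mol: outside the count's margin of 1.1 kcal/mol. With the class's median instead, -20.3 kcal/mol plus 2.7 kcal/mol makes -17.6 kcal/mol, 0.1 kcal/mol away from the computed -17.5 kcal/mol, inside the class's margin of 0.3 kcal/mol; on this step the class's rule is the closer of the two.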